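`CC(=O)[N:1]=[S@@:9](c1c(F)c(F)c(F)c(F)c1F)[CH2:3][C:4](C)=[CH2:7]`

I start with what is drawn. S9 carries a pentafluorophenyl ring. It also carries N1 through a double bond, and the allyl chain through C3. N1 carries an acetyl group. C4 sits between C3 and C7 and carries a methyl group. C7 is the methylene end of the alkene.

The reaction as drawn is `CC(=O)[N:1]=[S@@:9](c1c(F)c(F)c(F)c(F)c1F)[CH2:3][C:4](C)=[CH2:7]>>CC(=O)[N:1]([CH2:7][C:4](C)=[CH2:3])[S:9]c1c(F)c(F)c(F)c(F)c1F`.

The step drawn here, read from left to right, is a [2,3] rearrangement of an allyl sulfilimine to an N-allyl sulfenamide.

Now I read the bonds. C7-N1 forms. C3-S9 breaks. C4-C3 rises to a double bond. C7-C4 drops to a single bond, and so does N1-S9.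

How high is the barrier? I cannot work that out by hand, so I borrow a forecaster's reasoning. The forecaster reasoned that the acetyl group would delocalize the charge on N1 and slow the step somewhat. The forecaster thought the pentafluorophenyl group would make S9 more positive and C3-S9 more willing to break. It reasoned that the methyl group on C4 would help C7-N1 form. The forecaster argued that the cyclic path would keep any buildup of charge small.

And the reaction energy? The forecaster expected the step to run strongly downhill. It reasoned that a charge-separated ylide would give way to a neutral sulfenamide. The forecaster argued that a strong carbon-nitrogen bond would replace a weak carbon-sulfur bond. It thought the acetyl group would temper the gain somewhat, because it already stabilized the ylide.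

Now I commit to numbers. Energies are given in electronic energy at ωB97M-V/def2-TZVP//B3LYP-D3(BJ)/def2-SVP in the gas phase and a barrier is counted from the reactant at its lowest located minimum, unless something else is named.

The calculation finds a barrier that comes to 23.5 kcal/mol above the reactant at its lowest located minimum, in electronic energy at ωB97M-V/def2-TZVP//B3LYP-D3(BJ)/def2-SVP in the gas phase. As for the climb, the blind forecast of 21.0 kcal/mol for the barrier in electronic energy above the reactant at its lowest located minimum at ωB97M-V/def2-TZVP//B3LYP-D3(BJ)/def2-SVP in the gas phase came out 2.5 kcal/mol too low.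

Next I keep the geometries and change the level. Keeping the structures of the saddle point and of the minima on both sides as B3LYP-D3(BJ)/def2-SVP gave them, the barrier in electronic energy above the reactant at its lowest located minimum in the gas phase is 12.2 kcal/mol at B3LYP-D3(BJ)/def2-SVP, 14.3 kcal/mol at B3LYP/6-31G(d), 16.3 kcal/mol at PBE0-D3(BJ)/def2-SVP, 19.8 kcal/mol at PBE0-D3(BJ)/def2-TZVP and 23.5 kcal/mol at ωB97M-V/def2-TZVP.

I measure the shifts one at a time. In electronic energy in the gas phase, the change from B3LYP-D3(BJ)/def2-SVP to B3LYP/6-31G(d)//B3LYP-D3(BJ)/def2-SVP raises the barrier, counted from the reactant at its lowest located minimum, by 2.1 kcal/mol. I take the next one: in electronic energy in the gas phase, the change from B3LYP-D3(BJ)/def2-SVP to PBE0-D3(BJ)/def2-SVP//B3LYP-D3(BJ)/def2-SVP raises the barrier, counted from the reactant at its lowest located minimum, by 4.1 kcal/mol. One more remains: in electronic energy in the gas phase, the change from B3LYP-D3(BJ)/def2-SVP to PBE0-D3(BJ)/def2-TZVP//B3LYP-D3(BJ)/def2-SVP raises the barrier, counted from the reactant at its lowest located minimum, by 7.6 kcal/mol.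

Now I go to where the step leads. The path gives a reaction energy of -32.5 kcal/mol between the minima at the two ends of the path, in electronic energy at B3LYP-D3(BJ)/def2-SVP in the gas phase. It also gives a reaction energy of -24.9 kcal/mol between the minima at the two ends of the path, in electronic energy at ωB97M-V/def2-TZVP//B3LYP-D3(BJ)/def2-SVP in the gas phase. I also find a reaction energy of -27.6 kcal/mol between the reactant and the product, each at its lowest located minimum, in electronic energy at ωB97M-V/def2-TZVP//B3LYP-D3(BJ)/def2-SVP in the gas phase. The blind forecast of -27.0 kcal/mol for the reaction energy in electronic energy between the reactant and the product, each at its lowest located minimum at ωB97M-V/def2-TZVP//B3LYP-D3(BJ)/def2-SVP in the gas phase came out 0.6 kcal/mol too high, which counts as a hit.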